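`[CH:9]#[N+:4][CH2-:1].C[C:6]#[C:8]c1cccc([N+](=O)[O-])c1>>C[C:6]1=[C:8](c2cccc([N+](=O)[O-])c2)[CH:9]=[N:4][CH2:1]1`

`C[C:9]#[N+:4][CH2-:1].C[C:6]#[C:8]c1cccc([N+](=O)[O-])c1>>C[C:9]1=[N:4][CH2:1][C:6](C)=[C:8]1c1cccc([N+](=O)[O-])c1`

Each of the two reactions drawn here, read from left to right, is a 1,3-dipolar cycloaddition of a nitrile ylide to an alkyne.

One swap separates the two drawings: the hydrogen member has a hydrogen on C9, and the methyl member has a methyl group on C9. Everything else in the two reactions is identical. The nitrile ylide is a chain of three atoms, C9, N4 and C1. C9 is triple-bonded to N4, N4 carries the formal positive charge, and C1 is a methylene end with the formal negative charge. The alkyne is the same molecule in both reactions. C6 and C8 are its two triple-bonded carbons; C6 carries a methyl group, and C8 carries a phenyl ring with a nitro group meta to the point of attachment.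

Two bonds form in each reaction: C9-C8 and C1-C6. No bond breaks as drawn, and C8-C6 drops to a double bond. The changed group stands directly on C9, an atom that takes on one of the new bonds.

Each product is a ring of five atoms: C1, N4, C9, C8 and C6. The formal charges on N4 and C1 are gone there. C1 is a methylene group in the ring, joined to N4 and C6, and the ring has a carbon-nitrogen double bond at C9. The substituents stay on the atoms that carried them in the starting molecules.

Each structure is the one optimised at B3LYP-D3(BJ)/def2-SVP, whatever the level of its energy; the zero of both barriers is the separated molecules; a gap is called only where it is larger than 1.0 kcal/mol; all barriers here are electronic energies in the gas phase.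

At B3LYP-D3(BJ)/def2-SVP one finds a barrier of 8.5 kcal/mol for the hydrogen member and of 5.0 kcal/mol for the methyl member; the methyl member's is the lower by 3.5 kcal/mol.

The barriers at B3LYP-D3(BJ)/def2-TZVP are 9.8 kcal/mol for the hydrogen member and 7.2 kcal/mol for the methyl member; the methyl member's is the lower by 2.6 kcal/mol.

Going from B3LYP-D3(BJ)/def2-SVP to B3LYP-D3(BJ)/def2-TZVP, the barrier of the hydrogen member moves by +1.3 kcal/mol, that of the methyl member by +2.2 kcal/mol; the gap, the methyl member's barrier less the hydrogen member's, goes from -3.5 kcal/mol to -2.6 kcal/mol: a move of 0.9 kcal/mol.

Among 164 counted pairs that 191 reactions of the class form, the sizes of the moves have these medians: 1.6 kcal/mol for a barrier, 0.2 kcal/mol for a gap; for eight of ten gaps the move is 0.6 kcal/mol or less; counted over the 113 pairs whose gap is called at B3LYP-D3(BJ)/def2-SVP: the same order at B3LYP-D3(BJ)/def2-TZVP in 101, the other order in none, too close to call in 12; this pair is among those counted.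

For a further pair of this class, the estimate of the gap at B3LYP-D3(BJ)/def2-TZVP is the gap at B3LYP-D3(BJ)/def2-SVP, to within 0.6 kcal/mol in eight cases of ten; against a gap's 0.2 kcal/mol, a barrier's own median move is 1.6 kcal/mol: twice as much or more; these numbers leave aside how near either level comes to the truth.

This pair's own move of the gap, 0.9 kcal/mol, lies beyond the 0.6 kcal/mol that covers eight cases of ten; and the order stands: the lower barrier is the methyl member's at B3LYP-D3(BJ)/def2-SVP and at B3LYP-D3(BJ)/def2-TZVP.

How often such an estimate holds was counted on some computed cases of the class; for further cases it may hold less often.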